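The formyl member is drawn as `O=C[C@@H:2]1[CH2:8][C:6](c2ccccc2)=[N:9]1>>O=C/[CH:2]=[N:9]\[C:6](c1ccccc1)=[CH2:8]`, the cyclopropyl member as `c1ccc([C:6]2=[N:9][C@H:2](C3CC3)[CH2:8]2)cc1>>c1ccc([C:6](/[N:9]=[CH:2]\C2CC2)=[CH2:8])cc1`. The two reactions drawn here belong to one class: read from left to right, each is a four-electron ring opening of a 1-azetine. Both reactions share the same core and the same change of bonds. Each reactant contains a four-membered ring of three carbons and one nitrogen. Around that ring run C2, C8, C6 and N9, with a double bond between C6 and N9. C6 carries a phenyl group, C8 is a methylene carbon, and C2 carries one hydrogen and the group that varies. C8-C2 is the one bond that breaks and no new bond forms, so the ring opens. In the same step C8-C6 rises to a double bond, N9-C2 rises to a double bond, and C6-N9 drops to a single bond. The one group changed is the substituent on C2: a formyl group in the formyl member, a cyclopropyl ring in the cyclopropyl member. It stands directly on C2, a reacting atom and one end of the breaking bond. Each product is an open chain, with a terminal methylene at C8 on one end, C2 with its group on the other, and N9 between C6 and C2. Each structure is the one optimised in the gas phase, with the solvent model added by a single-point calculation; either member's barrier starts from the reactant at its lowest located minimum; no lower barrier is named where the two lie within 1.0 kcal/mol; the numbers compared are electronic energies at B3LYP-D3(BJ)/def2-SVP. The formyl member's barrier stands at 31.4 kcal/mol and the cyclopropyl member's at 36.6 kcal/mol in the gas phase: the two lie 5.2 kcal/mol apart, and the formyl member has the lower barrier. The formyl member comes to a barrier of 30.2 kcal/mol in a conductor-like polarizable continuum model of acetonitrile, the cyclopropyl member to one of 36.9 kcal/mol; the formyl member's is the lower by 6.7 kcal/mol. With the change of medium the formyl member's barrier moves by -1.2 kcal/mol and the cyclopropyl member's by +0.3 kcal/mol; with its sign, as the cyclopropyl member's barrier less the formyl member's, the gap reads +5.2 kcal/mol and then +6.7 kcal/mol: a move of 1.5 kcal/mol. Over 399 counted pairs, made of 336 reactions of this class, by size, the median move is 0.4 kcal/mol for a barrier and 0.4 kcal/mol for a gap, and eight gaps of ten move by 0.9 kcal/mol or less; of the 266 pairs whose gap is called in the gas phase, the order in the conductor-like model of acetonitrile is the same in 248, the reverse in none and too close to call in 18; this pair is among those counted. With a further pair of the class in view, take the gap in the gas phase as the estimate of the gap in the conductor-like model of acetonitrile, usually to within 0.9 kcal/mol; a barrier's own median move, 0.4 kcal/mol, does not exceed a gap's 0.4 kcal/mol; how true the continuum model is lies outside these numbers. This pair's own move of the gap, 1.5 kcal/mol, lies beyond the 0.9 kcal/mol that covers eight cases of ten; the order of the two holds, with the formyl member the lower in the gas phase as in the conductor-like model of acetonitrile.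

How often such an estimate holds was counted on some computed cases of the class; for further cases it may hold less often.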